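The forecaster saw the structures, the bonds that change, the level, the medium and the questions asked, and it saw no number of the calculation. The reaction as drawn is `CCC(=O)[C:1](=[CH2:7])[CH2:2][Se@@:3](C)=[O:9]>>CCC(=O)[C:1]([CH2:7][O:9][Se:3]C)=[CH2:2]`. The step drawn here, read from left to right, is a [2,3]-sigmatropic rearrangement of an allylic sulfoxide or selenoxide (the Mislow-Evans type). On the left, selenium Se3 carries a methyl group, the oxygen O9 and the methylene carbon C2. C2 is joined to C1, and C1 also bears the terminal methylene carbon C7 through a double bond and the carbonyl carbon of an ethyl ketone. On the right, O9 stands between C7 and Se3, and selenium keeps its methyl group. In the same step C7-O9 forms and C2-Se3 breaks, while C1-C2 rises to a double bond. C7-C1 drops to a single bond, and Se3-O9 drops to a single bond. The reacting atoms Se3, C2, C1, C7 and O9 form a ring of five atoms at the transition state.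

The forecaster expected this ring to be well aligned. It reasoned that the polarised selenium-oxygen bond would make the oxygen a ready nucleophile, and it reasoned that selenium would be a ready leaving group. The acyl group on C1 should make C7 slightly more receptive to the oxygen. The forecaster thought that the same group should also make the developing allylic system electron-poor. It judged that these two effects would roughly cancel, and it inferred a free energy barrier from that balance. The forecaster pictured C2-Se3 as stretched beyond its normal length at the transition state. It reasoned that C7-O9 would still be long, since the oxygen would approach C7 with little bond order developed. It assumed that bond breaking and bond forming would be comparably advanced, and it concluded that the transition state should sit centrally on the path.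

The energies come first. Unless something else is named, barriers are counted from the minimum at the reactant end of the path and given in free energy (low modes after Grimme, 1 atm), in the gas phase, at B3LYP-D3(BJ)/def2-TZVP//B3LYP-D3(BJ)/def2-SVP. Between the two ends the calculation places a reaction energy of -7.8 kcal/mol in free energy (low modes after Grimme, 1 atm) between the minima at the two ends of the path at B3LYP-D3(BJ)/def2-TZVP//B3LYP-D3(BJ)/def2-SVP in the gas phase. The surrounding medium is the next question: the barrier, counted from the reactant at its lowest located minimum, rises by 2.0 kcal/mol on the way from the gas phase into a conductor-like polarizable continuum model of acetonitrile, at B3LYP-D3(BJ)/def2-SVP, in electronic energy, while the barrier, counted from the reactant at its lowest located minimum, rises by 1.5 kcal/mol on the way from the gas phase into the SMD (solvation model based on density) continuum model of acetonitrile, at B3LYP-D3(BJ)/def2-SVP, in electronic energy. The second solvent comes in the same two models. The barrier, counted from the reactant at its lowest located minimum, rises by 1.1 kcal/mol on the way from the gas phase into a conductor-like polarizable continuum model of toluene, at B3LYP-D3(BJ)/def2-SVP, in electronic energy. The barrier, counted from the reactant at its lowest located minimum, moves by 0.6 kcal/mol on the way from the gas phase into the SMD (solvation model based on density) continuum model of toluene, at B3LYP-D3(BJ)/def2-SVP, in electronic energy: the two values count as about the same. Now the barrier itself. Level after level on the same structures (the saddle point and the minima on both sides, from B3LYP-D3(BJ)/def2-SVP), the barrier in free energy (low modes after Grimme, 1 atm) above the minimum at the reactant end of the path in the gas phase reads 8.1 kcal/mol at B3LYP-D3(BJ)/def2-SVP, 7.9 kcal/mol at B3LYP/6-31G(d), 7.6 kcal/mol at B3LYP-D3(BJ)/6-31G(d), 14.5 kcal/mol at M06-2X/def2-TZVP and 10.9 kcal/mol at B3LYP-D3(BJ)/def2-TZVP. The blind forecast of 14.0 kcal/mol for the barrier in free energy (low modes after Grimme, 1 atm) above the minimum at the reactant end of the path at B3LYP-D3(BJ)/def2-TZVP//B3LYP-D3(BJ)/def2-SVP in the gas phase was 3.1 kcal/mol too high.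

The geometry of the saddle point comes next. The breaking bond opens the path with C2-Se3 measuring 2.03 Å at the reactant end of the path, and the optimised saddle point has C2-Se3 measuring 2.34 Å at the transition state. The forecast of 2.35 Å for C2-Se3 was 0.01 Å too long, which counts as a hit. The new bond ends the path with C7-O9 measuring 1.43 Å at the product end of the path, and the saddle point has C7-O9 measuring 1.97 Å at the transition state. The forecast of 2.10 Å for C7-O9 was 0.13 Å too long, which counts as a hit.

Electrons are the last topic. For these, the bond orders are of Wiberg's kind, in the IAO basis and the charges are IAO charges, at B3LYP-D3(BJ)/def2-SVP. The selenium atom bears a charge of 1.08 e on Se3 at the reactant end of the path against a charge of 0.80 e on Se3 at the transition state. The oxygen atom bears a charge of -0.86 e on O9 at the reactant end of the path against a charge of -0.70 e on O9 at the transition state. At the carbon that parts from selenium the calculation has a charge of -0.40 e on C2 at the reactant end of the path against a charge of -0.28 e on C2 at the transition state. At the carbon that receives oxygen it has a charge of -0.24 e on C7 at the reactant end of the path against a charge of -0.14 e on C7 at the transition state. Around the ring, the saddle point has a bond order of 0.42 for C7-O9, a bond order of 0.54 for C2-Se3 and a bond order of 1.12 for Se3-O9. Within the allyl unit it has a bond order of 1.30 for C1-C2 and a bond order of 1.41 for C7-C1. Measured against both ends of the path, C7-O9 stands at 41% of its change in bond order, and C2-Se3 stands at 32% of its change in bond order. The two forming and breaking bonds have made 37% of their change in bond order on average. The blind forecast that the transition state would be central does not hold: the saddle point is early.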